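`C[C:6](C)=[N+:1]=[N-:3].CCC[C:7](C)=[CH2:5]>>CCC[C@:7]1(C)[N:3]=[N:1][C:6](C)(C)[CH2:5]1`

`C[C:6](C)=[N+:1]=[N-:3].CCC(=O)[C:7](C)=[CH2:5]>>CCC(=O)[C@:7]1(C)[N:3]=[N:1][C:6](C)(C)[CH2:5]1`

As drawn, from left to right, either reaction is a 1,3-dipolar cycloaddition of a diazo compound to an alkene.

The diazo compound is the same in both reactions: a carbon, C6, carries two methyl groups and is double-bonded to N1, which is double-bonded to N3, with a formal positive charge on N1 and a formal negative charge on N3. The alkene partner also keeps one frame: a terminal methylene carbon, C5, is double-bonded to C7, and C7 carries a methyl group. In the propyl member and the propanoyl member alike, two bonds form, C6-C5 and N3-C7, and no bond is drawn as breaking. C6-N1 drops to a single bond, and C5-C7 drops to a single bond. The changed group is the second substituent on C7, an atom that gains a bond. In the propyl member it is a straight chain of three carbons attached through a methylene carbon. In the propanoyl member it is a carbonyl group attached to C7 through its carbon, and that carbon also bears an ethyl group. Each product is a five-membered ring of C5, C6, N1, N3 and C7, with a double bond between the two nitrogens. In the ring, C6 bears its two methyl groups, and C7 bears its methyl group and the propyl or propanoyl group.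

No lower barrier is named where the two lie within 1.0 kcal/mol; the geometries come from B3LYP-D3(BJ)/def2-SVP for both levels; the two barriers have the same kind of zero: the separated molecules; the numbers compared are electronic energies in the gas phase.

The barriers at M06-2X/def2-TZVP are 15.2 kcal/mol for the propyl member and 6.9 kcal/mol for the propanoyl member: the two lie 8.3 kcal/mol apart, and the propanoyl member has the lower barrier.

For the propyl member the barrier at ωB97M-V/def2-TZVP is 13.3 kcal/mol, for the propanoyl member it is 5.4 kcal/mol: the propanoyl member has the lower barrier, by 7.9 kcal/mol.

The change from M06-2X/def2-TZVP to ωB97M-V/def2-TZVP moves the propyl member's barrier by -1.9 kcal/mol and the propanoyl member's by -1.5 kcal/mol; with its sign, as the propanoyl member's barrier less the propyl member's, the gap reads -8.3 kcal/mol and then -7.9 kcal/mol: a move of 0.4 kcal/mol.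

For the 155 pairs counted in this class, which 176 reactions make up, the sizes of the moves have these medians: 1.2 kcal/mol for a barrier, 0.3 kcal/mol for a gap; for eight of ten gaps the move is 0.5 kcal/mol or less; of the 130 pairs whose gap is called at M06-2X/def2-TZVP, the order at ωB97M-V/def2-TZVP is the same in 127, the reverse in none and too close to call in 3; the class's count takes in this pair too.

Should a further pair of this class come up, the gap at ωB97M-V/def2-TZVP is estimated as the gap at M06-2X/def2-TZVP, plus or minus 0.5 kcal/mol in eight cases of ten; against a gap's 0.3 kcal/mol, a barrier's own median move is 1.2 kcal/mol: twice as much or more; these numbers are on the change of level alone, not on how true either level is.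

For this pair the gap's move is 0.4 kcal/mol: within the 0.5 kcal/mol that covers eight cases of ten; the order of the two holds, with the propanoyl member the lower at M06-2X/def2-TZVP as at ωB97M-V/def2-TZVP.

How often such an estimate holds was counted on some computed cases of the class; for further cases it may hold less often.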